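Which bonds change in the step below, and how high is its barrier? In `C[N+:1]([C-:8](C1CC1)[CH:5]=[CH2:4])=[CH2:9]>>C[N:1]1[C:8](C2CC2)=[CH:5][CH2:4][CH2:9]1`, the nitrogen N1 carries a methyl group, and the carbon C8 next to it carries a cyclopropyl group and a vinyl group. The step drawn here, read from left to right, is a 1,5-electrocyclisation of a C-vinyl azomethine ylide.

The reactant is drawn with two formal charges, a positive one on N1 and a negative one on C8. N1 has three neighbours: the methyl carbon, C8 and C9. Its link to C9 is drawn double, and C9 is a methylene end with two hydrogens. C8 also has three neighbours: N1, one carbon of the cyclopropyl ring, and C5. It bears no hydrogen. C5 bears one hydrogen and is drawn double to C4, which is the second methylene end, again with two hydrogens. Read along the backbone, the atoms C9, N1, C8, C5 and C4 form an open chain of five atoms with a methylene group at each terminus. The cyclopropyl ring of three carbons and the methyl group on N1 stand off this chain, and none of their bonds changes.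

Four bonds change in this step. C9-C4 forms between the two methylene ends. C8-C5 rises to a double bond. N1-C9 drops to a single bond, and C5-C4 drops to a single bond. Every atom of the reactant reappears in the product, and the two are isomers. The product is neutral as drawn, and what is new in it is a five-membered ring of N1, C8, C5, C4 and C9, with C8 bearing the cyclopropyl group and double-bonded to C5.

Gas phase, electronic energies, barriers from the reactant at its lowest located minimum; the geometries come from B3LYP-D3(BJ)/def2-SVP. 12.7 kcal/mol at B3LYP-D3(BJ)/def2-SVP, 13.5 kcal/mol at B3LYP-D3(BJ)/def2-TZVP: this step's barrier moves by +0.8 kcal/mol between the two. That move has a median of +0.5 kcal/mol in its class (93 steps computed alike) and runs from +0.3 kcal/mol to +1.0 kcal/mol in eight of ten: this step lies inside that span. Between B3LYP-D3(BJ)/def2-SVP and B3LYP-D3(BJ)/def2-TZVP the class's median move is small, +0.5 kcal/mol: on a next step of this class computed alike it is the allowance that counts: 0.5 kcal/mol around the barrier at B3LYP-D3(BJ)/def2-SVP with the median added, as in eight of ten or more of these steps. For this step the sum is 13.2 kcal/mol and the barrier at B3LYP-D3(BJ)/def2-TZVP 13.5 kcal/mol: 0.3 kcal/mol apart, within the allowance; without the median added the miss is 0.8 kcal/mol; this step is itself among the 93 steps counted.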